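Which bonds, named by their atom labels, have to be made and broken in `CC(=O)[C:1]#[N+:7][O-:3].COC[C:5](C)=[S:9]>>COC[C@:5]1(C)[O:3][N:7]=[C:1](C(C)=O)[S:9]1`?

The step drawn here, read from left to right, is a 1,3-dipolar cycloaddition of a nitrile oxide to a thiocarbonyl group.

What are the two molecules on the left? The nitrile oxide has C1 triply bonded to N7. N7 bears a positive formal charge and carries O3, which bears a negative formal charge. C1 also carries an acetyl group. In the thiocarbonyl partner, C5 is double-bonded to S9 and carries a methyl group and a methoxymethyl group.

Which bonds are new, and which are gone? Two bonds form: C1-S9 joins the carbon of the nitrile oxide to the sulfur, and O3-C5 joins its oxygen to the thiocarbonyl carbon. No bond is gone outright. S9-C5 drops to a single bond, and C1-N7, triple on the left, is drawn double on the right.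

What stands on the right? The product is one molecule with a ring of five atoms, read round as C5, O3, N7, C1 and S9. N7 and O3 carry no formal charge there. C5 now bears four different groups, O3, S9, methyl and methoxymethyl, and is drawn as a single configuration.

The energies are electronic, in the gas phase; one set of geometries, optimised at B3LYP-D3(BJ)/def2-SVP, serves both levels; reaction energies are differences between the separate, relaxed molecules of the two sides.

For this step the calculation gives a reaction energy of -44.6 kcal/mol at B3LYP-D3(BJ)/def2-SVP and of -41.4 kcal/mol at B3LYP-D3(BJ)/def2-TZVP, a shift of +3.2 kcal/mol.

Within the class, over 71 counted steps, the same change of level shifts the reaction energy by +2.3 kcal/mol in the median, by +1.0 kcal/mol to +3.2 kcal/mol in eight of ten; this step, one of those counted, lies at the upper end of that span.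

For a further step in this class, add 2.3 kcal/mol to the value at B3LYP-D3(BJ)/def2-SVP, and the result estimates that step's reaction energy at B3LYP-D3(BJ)/def2-TZVP; 1.3 kcal/mol is the margin, that span's farthest reach from its median; the margin is on the shift between the two levels alone, not on how accurate either level is.

This step by the rule: -44.6 kcal/mol plus 2.3 kcal/mol comes to -42.3 kcal/mol, against -41.4 kcal/mol at B3LYP-D3(BJ)/def2-TZVP; the difference, 0.9 kcal/mol, is inside the margin. B3LYP-D3(BJ)/def2-TZVP puts this step's reaction energy too high: on the same geometries ωB97M-V/def2-TZVP gives -51.7 kcal/mol.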